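`C[C:4]1(C)[C:9](=O)[O:5][C@@H:6]1c1ccoc1>>C[C:4](C)=[CH:6]c1ccoc1.O=[C:9]=[O:5]`

`C[C:4]1(C)[C:9](=O)[O:5][C@H:6]1C1CCC1>>C[C:4](C)=[CH:6]C1CCC1.O=[C:9]=[O:5]`

Taken from left to right as drawn, the one reaction is a loss of carbon dioxide from a beta-lactone ([2+2] cycloreversion to an alkene) and so is the other.

The single change between the two structures: the group on C6 is a 3-furyl ring in the 3-furyl member and a cyclobutyl ring in the cyclobutyl member. On the left-hand side, each member is one molecule built on a four-membered ring that holds one oxygen. In ring order: C4, which carries two methyl groups, then C9, the carbonyl carbon, then O5, then C6, which is bonded back to C4. On the right-hand side, each member is two molecules: an alkene, which holds C4 and C6, and carbon dioxide, which holds C9 and O5. For both members, C4-C9 breaks and C6-O5 breaks. C4-C6 rises to a double bond. O5-C9 rises to a double bond. The changed group stands directly on C6, an atom whose bonds change. On the left-hand side, C6 is the ring atom bonded to O5 and C4; on the right-hand side, it is the alkene carbon double-bonded to C4. The remaining atoms of the group lie further off.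

What is compared throughout is the electronic reaction energy at B3LYP-D3(BJ)/def2-SVP; lower means more negative or less positive, and a lower member is named only where the two differ by more than 1.0 kcal/mol; a reaction energy is, for both members, the difference between the separate, relaxed molecules of the two sides, left-hand side subtracted from right-hand side; structures are not part of the comparison: reactants and products are the gas-phase ones in both media.

The reaction energies in the gas phase are -11.6 kcal/mol (the 3-furyl member) and -8.3 kcal/mol (the cyclobutyl member); the two differ by 3.3 kcal/mol, with the 3-furyl member the lower.

Taken in a conductor-like polarizable continuum model of toluene, the reaction energy is -10.4 kcal/mol in the 3-furyl member's case and -6.5 kcal/mol in the cyclobutyl member's; the two differ by 3.9 kcal/mol, with the 3-furyl member the lower.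

The difference, the cyclobutyl member's reaction energy less the 3-furyl member's, is what a formal exchange would cost or give: the cyclobutyl member's reaction forwards together with the 3-furyl member's backwards.

The step from the gas phase to the conductor-like model of toluene changes the reaction energy of the 3-furyl member by +1.2 kcal/mol and that of the cyclobutyl member by +1.8 kcal/mol; the difference was +3.3 kcal/mol and becomes +3.9 kcal/mol: a change of 0.6 kcal/mol.

For this class the count runs over 196 pairs, which draw on 106 reactions: 0.3 kcal/mol is the median size of a difference's change, 1.4 kcal/mol that of a reaction energy's shift; in eight pairs out of ten the change is 0.5 kcal/mol or less; ranking is possible in the gas phase for 140 pairs: in the conductor-like model of toluene the ranking comes out the same in 133, opposite in none, too close to call in 7; that count includes this pair.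

Looking ahead to the next pair of this class, no correction is applied: the difference in the gas phase is taken over in the conductor-like model of toluene, and eight times out of ten that misses by 0.5 kcal/mol or less; the ranking is kept in 133 of 140 ranked pairs; for a single reaction energy the median shift is 1.4 kcal/mol, two times the difference's 0.3 kcal/mol or more; the counts compare one setting with the other and give no verdict on the continuum model.

The rule, applied to this pair, misses by 0.6 kcal/mol, outside the 0.5 kcal/mol allowed; the ranking is the same both times: the 3-furyl member lies lower in the gas phase and in the conductor-like model of toluene.

How often such an estimate holds was counted on some computed cases of the class; for further cases it may hold less often.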